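At the reactant end of the path stand two separate molecules, and no bond between them has started to change. One is the azide `[N-:8]=[N+:6]=[N:7]c1cccc(Cl)c1`: a benzene ring with a chlorine atom and, meta to it, a chain of three nitrogens. N7 is bonded to the ring, N6 in the middle of the chain bears the formal positive charge, and N8 at its open end bears the formal negative charge. The other is the alkyne `[CH:4]#[C:9]COC(F)(F)F`, whose triple bond joins C9 and C4. C4 carries a hydrogen, and C9 carries a methylene group linked through oxygen to a trifluoromethyl group. With the reacting atoms labelled, the step as drawn is `Clc1cccc([N:7]=[N+:6]=[N-:8])c1.FC(F)(F)OC[C:9]#[CH:4]>>FC(F)(F)OC[c:9]1[n:7](-c2cccc(Cl)c2)[n:6][n:8][cH:4]1`.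

As drawn, from left to right, this step is a 1,3-dipolar cycloaddition of an azide to an alkyne.

Reading the two sides against each other, N7-C9 forms and N8-C4 forms. On the left C9-C4 is drawn as a triple bond and N6-N7 and N6-N8 as double bonds; on the right each of them is a bond of the new ring. The product as drawn holds a five-membered ring of three nitrogens and two carbons. In that drawing the aryl group on N7 and the methylene group on C9 stand on neighbouring ring atoms, and C4 keeps its hydrogen.

Two conventions apply to all that comes next. Here the level is B3LYP-D3(BJ)/def2-SVP in the gas phase, energies are told in electronic energy and a barrier is measured from the complex of the two partners, save where something else is named. By bond order is meant the Wiberg bond order in the IAO basis, by charge the IAO charge.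

The pairs to watch are N7 with C9 and N8 with C4, and in the calculation the point at 25% of the stretch of the path in which the bonds change has an electronic energy at B3LYP-D3(BJ)/def2-SVP in the gas phase of 19.3 kcal/mol above the complex of the two partners, with 2.31 Å for N7-C9 (bond order 0.20), 2.13 Å for N8-C4 (0.28). Where does the transition state lie? The transition state comes at 30% of the stretch of the path in which the bonds change. How high does the path stand at that point? The saddle point carries a barrier that comes to 19.7 kcal/mol in electronic energy above the complex of the two partners at B3LYP-D3(BJ)/def2-SVP in the gas phase. Beside it stands a barrier that comes to 24.0 kcal/mol in electronic energy above the complex of the two partners at ωB97M-V/def2-TZVP//B3LYP-D3(BJ)/def2-SVP in the gas phase. How far has the change in bond order gone at the transition state? The two forming bonds have made 23% of their change in bond order at the transition state, on average: by that measure (under 40% early, over 60% late) it is early; where it lies on the way, in per cent of the stretch, is another measure. The path runs in one stage.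

Once more the eye goes to N7 with C9 and N8 with C4, where the point at 50% of the stretch of the path in which the bonds change has an electronic energy at B3LYP-D3(BJ)/def2-SVP in the gas phase of 12.5 kcal/mol above the complex of the two partners, with 2.08 Å for N7-C9 (bond order 0.49), 1.80 Å for N8-C4 (0.70). The point at 50% of that stretch is not the path's end: its energy stands 75.9 kcal/mol above the minimum at the product end of the path. The step carries a -63.4 kcal/mol reaction energy in electronic energy between the minima at the two ends of the path at B3LYP-D3(BJ)/def2-SVP in the gas phase.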